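`C[N-:1][N+:7]#[C:5]C(F)(F)F.FC(F)(F)[N:6]=[CH2:9]`

The ring in which the bonds change has five atoms: N1, N7, C5, N6 and C9. The reaction as drawn is `C[N-:1][N+:7]#[C:5]C(F)(F)F.FC(F)(F)[N:6]=[CH2:9]>>C[N:1]1[N:7]=[C:5](C(F)(F)F)[N:6](C(F)(F)F)[CH2:9]1`.

The step drawn here, read from left to right, is a 1,3-dipolar cycloaddition of a nitrile imine to an imine.

What are the two molecules on the reactant side? One is `C[N-:1][N+:7]#[C:5]C(F)(F)F`, a chain of N1, N7 and C5. N1 carries a methyl group and the formal negative charge, N7 carries the formal positive charge, and C5, joined to N7 by a triple bond, carries a trifluoromethyl group. The other is `FC(F)(F)[N:6]=[CH2:9]`, in which N6 carries a trifluoromethyl group of its own and is joined by a double bond to C9, a methylene end.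

What stands on the product side? One molecule, `C[N:1]1[N:7]=[C:5](C(F)(F)F)[N:6](C(F)(F)F)[CH2:9]1`, a five-membered ring with no formal charge on any atom.

Which bonds are new? Two bonds form. C5-N6 joins the carbon end of the chain to the imine nitrogen, and N1-C9 joins the methylated nitrogen to the methylene end.

Which bonds are gone? No bonded pair of atoms comes apart. N6-C9 drops to a single bond, and C5-N7, a triple bond on the reactant side, is a double bond in the ring.

Where do the two trifluoromethyl groups stand in the ring? They stand on adjacent ring atoms, C5 and N6.

A reaction energy here is the product side's energy less the reactant side's, taken between the separate, relaxed molecules of the two sides; throughout this class two molecules become one; energies, geometries and harmonic frequencies alike come from B3LYP-D3(BJ)/def2-SVP, gas phase. This step's reaction energy: -63.2 kcal/mol in electronic energy, -58.7 kcal/mol with zero-point energy; the correction is +4.5 kcal/mol. Zero-point energy is what vibrations hold even at absolute zero; one molecule made from two has more vibrations than the two had together. For the 22,029 computed steps of whatever class in which two molecules become one, the largest with 28 non-hydrogen atoms, the median correction is +4.5 kcal/mol, four in five from +3.4 kcal/mol to +5.6 kcal/mol; a step of an unknown class can go by this: add 4.5 kcal/mol to its electronic reaction energy, give or take 1.1 kcal/mol. That margin comes from the classes counted, most of them cycloadditions, and holds less often outside them. Set apart as this class, 49 counted steps show a median correction of +5.3 kcal/mol, with +4.6 kcal/mol to +6.3 kcal/mol for four in five; this step's own correction lies under that range. The reaction energy with zero-point energy of a further step of this class is estimated by its electronic reaction energy plus 5.3 kcal/mol, the margin being 1.0 kcal/mol, as far as that range reaches from the median; such a margin covers the correction alone and says nothing of how accurate either reaction energy is. On this step the rule by the count of molecules gives -58.7 kcal/mol, which is the computed value to the tenth. The class's rule on this step: -63.2 kcal/mol plus 5.3 kcal/mol gives -57.9 kcal/mol, 0.8 kcal/mol from the computed -58.7 kcal/mol, inside the class's margin of 1.0 kcal/mol; the nearer estimate is the coarser one; a step beyond the end of the class's range that lies nearer the median can still lie inside the class's margin, which is that range's longer side.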